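I start with the two molecules as drawn. The diene `F[C:1]([CH:5]=[CH2:2])=[CH2:9]` carries a fluorine on C1. C1 is bonded to C5 and to the methylene end C9; C5 is bonded to the methylene end C2. The other molecule, `O=C/[CH:6]=[CH:7]/Cl`, has the aldehyde group on C6 and the chlorine on C7, on opposite sides of the C7-C6 double bond.

Now the product, `O=C[C@@H:6]1[CH2:9][C:1](F)=[CH:5][CH2:2][C@H:7]1Cl`. It is a ring of six carbons. C2-C7 forms. C9-C6 forms. That puts the fluorine-bearing C1 next to the carbon bonded to C6, the aldehyde carbon's neighbour. C2-C5 drops to a single bond, C1-C9 drops to a single bond, C7-C6 drops to a single bond. C5-C1 rises to a double bond. I commit to that bookkeeping and move on.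

At the saddle point the reacting atoms form a ring of six atoms; the diene is s-cis and the approach is exo. The geometry was found at B3LYP-D3(BJ)/def2-SVP in the gas phase, and so were the minima on both sides. The other levels are single points on those structures.

My questions are plain. How high is the barrier? What does a change of level do to that number? And what does it do to the reaction energy?

One convention before any energy: what follows is electronic energy at B3LYP-D3(BJ)/def2-SVP in the gas phase wherever nothing else is named, with each barrier counted from the separated molecules.

Shifts come before the barriers themselves. I keep the B3LYP family, and the calculation shows that in electronic energy in the gas phase, the change from B3LYP-D3(BJ)/def2-SVP to B3LYP/6-31G(d)//B3LYP-D3(BJ)/def2-SVP raises the barrier, counted from the separated molecules, by 9.0 kcal/mol. Next I take the remaining level, where in electronic energy in the gas phase, the change from B3LYP-D3(BJ)/def2-SVP to M06-2X/def2-TZVP//B3LYP-D3(BJ)/def2-SVP raises the barrier, counted from the separated molecules, by 6.2 kcal/mol.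

Now the barriers, in that order of levels: the barrier in electronic energy above the separated molecules in the gas phase, always with the saddle point and the minima on both sides as optimised at B3LYP-D3(BJ)/def2-SVP, comes to 13.5 kcal/mol at B3LYP-D3(BJ)/def2-SVP, 22.5 kcal/mol at B3LYP/6-31G(d) and 19.6 kcal/mol at M06-2X/def2-TZVP.

The reaction energies get their own paragraph. At the geometry's own level I find a reaction energy of -46.1 kcal/mol in electronic energy between the separate, relaxed molecules of the two sides at B3LYP-D3(BJ)/def2-SVP in the gas phase. The second level yields a reaction energy of -36.7 kcal/mol in electronic energy between the separate, relaxed molecules of the two sides at B3LYP/6-31G(d)//B3LYP-D3(BJ)/def2-SVP in the gas phase. The third level comes out with a reaction energy of -45.0 kcal/mol in electronic energy between the separate, relaxed molecules of the two sides at M06-2X/def2-TZVP//B3LYP-D3(BJ)/def2-SVP in the gas phase.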